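Start with what stands on the reacting atoms in `[CH:5]#[N+:1][NH-:9].C/[CH:7]=[CH:3]\C#N>>C[C@@H:7]1[NH:9][N:1]=[CH:5][C@@H:3]1C#N`. On the alkene `C/[CH:7]=[CH:3]\C#N`, C7 carries a methyl group and one hydrogen, and C3 carries a cyano group and one hydrogen. The double bond between C3 and C7 is drawn with the methyl and cyano groups on the same side, so this is the cis alkene. On the other molecule, `[CH:5]#[N+:1][NH-:9]`, no carbon group stands anywhere: C5 is a terminal carbon with one hydrogen, and N9 is a terminal nitrogen with one hydrogen. The step drawn here, read from left to right, is a 1,3-dipolar cycloaddition of a nitrile imine to an alkene.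

The nitrile imine is a chain of three heavy atoms: C5, N1, N9. C5 is triple-bonded to N1, N1 carries the formal positive charge, and N9, singly bonded to N1, carries the formal negative charge. The two ends of that chain are the atoms that meet the alkene. C5 bonds to C3, the carbon with the cyano group, and N9 bonds to C7, the carbon with the methyl group. Two bonds form: C5-C3 and N9-C7. C3-C7 drops to a single bond. C5-N1, a triple bond in the drawn reactant, is a double bond in the product. The product `C[C@@H:7]1[NH:9][N:1]=[CH:5][C@@H:3]1C#N` is a neutral five-membered ring of C3, C5, N1, N9 and C7, with both formal charges gone. C3 and C7 are now stereocentres, C3 with its cyano group and C7 with its methyl group, and N9 and C5 each still bear a hydrogen.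

Barriers from the separated molecules, in electronic energy, in the gas phase, on geometries optimised at B3LYP-D3(BJ)/def2-SVP. Between B3LYP-D3(BJ)/def2-SVP and ωB97M-V/def2-TZVP this step's barrier moves by +2.8 kcal/mol: from 4.0 kcal/mol to 6.8 kcal/mol. For that change the class's median is +3.7 kcal/mol over 173 steps computed alike; eight of ten lie between +3.0 kcal/mol and +5.3 kcal/mol; this step lies under the lower end of that span. A next step of this class computed alike: its barrier at B3LYP-D3(BJ)/def2-SVP plus the class's median, give or take 1.6 kcal/mol, is what to expect at ωB97M-V/def2-TZVP: it held in eight of ten or more of these steps. Tried on this step: 7.7 kcal/mol expected, 6.8 kcal/mol found at ωB97M-V/def2-TZVP: off by 0.9 kcal/mol, inside the allowance.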